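Take the bonds that have to be made and broken in `COc1cc[n:9][c:8]([N:1]=[N+:3]=[N-:5])c1>>COc1cc[n:9]2[c:8](c1)[n:1][n:3][n:5]2`. What has to be made? One new bond, N9-N5, which joins the ring nitrogen to the far end of the azide group. What has to be broken? Nothing outright: every bond of the reactant is still there in the product.

Now look closely at the reactant, `COc1cc[n:9][c:8]([N:1]=[N+:3]=[N-:5])c1`. It is a pyridine ring with an azide group on C8 and a methoxy group on a ring carbon one atom away from C8. C8 is bonded directly to the ring nitrogen N9, and the azide chain runs from C8 through N1 and N3 to its end at N5. Count along that path: N9, C8, N1, N3 and N5 make five atoms in a row. Join the two ends and a ring closes.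

What does the drawing say about charge? In the reactant, N3 carries a formal positive charge and N5 a formal negative one, while N9 is neutral and has two neighbours, both in the ring. In the product, `COc1cc[n:9]2[n:5][n:3][n:1][c:8]2c1`, no atom carries a formal charge, and N9 has three neighbours: C8, N5 and the ring carbon on its other side.

The product has a five-membered ring of four nitrogens and one carbon, and it shares two atoms with the six-membered ring. What about the bond from the pyridine carbon to the azide? C8-N1 is drawn single in the reactant and gains double-bond character in the product. The methoxy group is carried through untouched, and none of its bonds changes in this step.

How much energy does closing the ring take?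

Each number in a solvent rests on single points at the gas-phase geometries, in electronic energy at B3LYP-D3(BJ)/def2-SVP, and is set against the gas phase; the barrier is counted from the minimum at the reactant end of the path; up to 0.5 kcal/mol counts as about the same.

For this ring closure, the calculation gives a barrier of 20.1 kcal/mol in the gas phase.

For acetonitrile, the conductor-like model lowers the barrier by 1.3 kcal/mol; SMD lowers it by 2.1 kcal/mol.

For toluene, the conductor-like model lowers the barrier by 0.7 kcal/mol; SMD lowers it by 1.4 kcal/mol.

In the conductor-like model the barrier comes out 0.6 kcal/mol lower in acetonitrile than in toluene.

By charge is meant the IAO charge.

The labelled atoms are the azide nitrogens N1, N3 and N5, the ring nitrogen N9 and the ring carbon C8: at them N9-N5 forms, C8-N1 gains double-bond character, and N3-N5 is the bond whose order goes down.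

The labelled atoms bear 0.36 e less charge, whatever its sign, at the transition state than at the reactant end of the path.

Take 100 steps computed alike whose labelled atoms bear over 0.10 e less charge, signs aside, at the transition state: acetonitrile in the conductor-like model lowers the barrier in 31 of them, leaves it about the same in 36 and raises it in 33; this step is among the 31 with the lower barrier; in SMD acetonitrile lowers this step's barrier.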